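The fused pair of rings stays as it is on both sides of this step, and the same goes for the stereocentre on its side chain, the carbonyl group, the chlorine and the difluoromethoxy group. Here is the molecule: `[cH:5]1[c:8](-[c:3]2[n:2]cnc3[c:6]2[n:4]c(C)c(=O)n3[C@@H](C2CC2)CC)[c:1](cc(c1Cl)OC(F)F)[CH3:7]`.

No bond forms or breaks: this is the passage of two joined aromatic rings through a common plane. Which bond turns? It is C3-C8, the single bond that joins the benzene ring to the pyrimidine ring of the fused system. That pyrimidine ring shares an edge with a pyrazinone ring, which carries a methyl group, the carbonyl group and, on its nitrogen, a carbon bearing an ethyl group and a cyclopropyl ring. All of that sits far out from the axis, and you can leave it aside for now. Energies and coordinates were taken from OrbMol v2, a neural network potential.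

Now look at the atoms flanking the turning bond. Next to the axis, N2 is bare, C6 belongs to a fused ring, C5 bears a hydrogen and C1 bears a methyl group. The drawing leaves you with a few questions, and you can take them in turn.

Which neighbours meet as the rings pass? In the flat form C6 lines up with C5, and N2 with C1.

How far must the rings turn? At the top the twist of one ring against the other comes to 0°; it is about 50° at the outset and about 50° at the finish. At the top the torsion C6-C3-C8-C1 comes to 180°.

What do the meeting atoms bring with them? H5 sits on C5, H7 sits on the methyl group of C1, and N4 is the ring nitrogen bonded to C6. Where C6 passes C5, N4···H5 closes to 2.04 Å at the top. At the top, where N2 meets C1, N2···H7 is down to 2.48 Å.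

Does the frame around the axis give way? C3-C8 passes from 1.49 Å at the outset to 1.50 Å at the top and to 1.49 Å at the finish. The angle N2-C3-C8 runs from 117° at the outset to 115° at the top and to 117° at the finish.

That settles the shape at the three points. The potential imitates ωB97M-V in def2-TZVPD. Now you can turn to the energies.

Gas-phase electronic energy is meant, measured from the first minimum. The end minus the start comes to 0.1 kcal/mol, and the two count as level.

What does the top cost? The passage takes a 6.0 kcal/mol barrier. The barrier comes from a single initial conformer. Turn the benzene ring the other way and a different pairing of neighbours comes up. Only this passage was computed, not the one that brings C6 past C1.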